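`C1CC1[C@@H:8]1O[CH2:5][CH:9]=[CH:3]1`

The one new bond is H8-H5, and the two bonds given up are H8-C8 and C5-H5. The two hydrogen atoms leave from C8 and C5, the ring carbons joined to the oxygen, and C8 also carries the cyclopropyl group. Inside the ring, C8-C3 rises to a double bond, C9-C5 rises to a double bond, and C3-C9 drops to a single bond. The five-membered ring stays closed on its way from the reactant `C1=C[C@H](C2CC2)OC1` to the product `c1coc(C2CC2)c1`, and `[H][H]` leaves as the second product. The step drawn here, read from left to right, is a loss of dihydrogen from a five-membered ring (a 1,4-elimination across the ring). The saddle point of this step and the minima on both sides were optimised at B3LYP-D3(BJ)/def2-SVP, and every other level here is a single point on those structures. How high is the saddle point at each level, and what does each level give for the step as a whole? By how much does each barrier differ from the one at the level of the geometry? Unless something else is named, an energy here is an electronic energy at B3LYP-D3(BJ)/def2-SVP in the gas phase, and a barrier is counted from the reactant at its lowest located minimum. The optimised structures carry a barrier in electronic energy above the reactant at its lowest located minimum at B3LYP-D3(BJ)/def2-SVP in the gas phase that comes to 50.5 kcal/mol. For the step as a whole, the calculation gives a 12.0 kcal/mol reaction energy in electronic energy between the separate, relaxed molecules of the two sides at B3LYP-D3(BJ)/def2-SVP in the gas phase.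

The series of single points opens with a barrier in electronic energy above the reactant at its lowest located minimum at PBE0-D3(BJ)/def2-SVP//B3LYP-D3(BJ)/def2-SVP in the gas phase that comes to 49.4 kcal/mol, and the whole step then comes with a 15.0 kcal/mol reaction energy in electronic energy between the separate, relaxed molecules of the two sides at PBE0-D3(BJ)/def2-SVP//B3LYP-D3(BJ)/def2-SVP in the gas phase. Set against B3LYP-D3(BJ)/def2-SVP, PBE0-D3(BJ)/def2-SVP//B3LYP-D3(BJ)/def2-SVP lowers the barrier, counted from the reactant at its lowest located minimum, by 1.1 kcal/mol, both in electronic energy in the gas phase. The same functional with the second basis set has a barrier in electronic energy above the reactant at its lowest located minimum at PBE0-D3(BJ)/def2-TZVP//B3LYP-D3(BJ)/def2-SVP in the gas phase that comes to 49.2 kcal/mol, beside a 13.6 kcal/mol reaction energy in electronic energy between the separate, relaxed molecules of the two sides at PBE0-D3(BJ)/def2-TZVP//B3LYP-D3(BJ)/def2-SVP in the gas phase. Set against B3LYP-D3(BJ)/def2-SVP, PBE0-D3(BJ)/def2-TZVP//B3LYP-D3(BJ)/def2-SVP lowers the barrier, counted from the reactant at its lowest located minimum, by 1.3 kcal/mol, both in electronic energy in the gas phase. Another pair of levels, again one functional with two basis sets, starts with a barrier in electronic energy above the reactant at its lowest located minimum at ωB97X-D/6-311+G(d,p)//B3LYP-D3(BJ)/def2-SVP in the gas phase that comes to 54.4 kcal/mol, beside a 14.5 kcal/mol reaction energy in electronic energy between the separate, relaxed molecules of the two sides at ωB97X-D/6-311+G(d,p)//B3LYP-D3(BJ)/def2-SVP in the gas phase. Set against B3LYP-D3(BJ)/def2-SVP, ωB97X-D/6-311+G(d,p)//B3LYP-D3(BJ)/def2-SVP raises the barrier, counted from the reactant at its lowest located minimum, by 3.9 kcal/mol, both in electronic energy in the gas phase. The second member of this pair has a barrier in electronic energy above the reactant at its lowest located minimum at ωB97X-D/def2-TZVP//B3LYP-D3(BJ)/def2-SVP in the gas phase that comes to 53.9 kcal/mol, beside a 13.2 kcal/mol reaction energy in electronic energy between the separate, relaxed molecules of the two sides at ωB97X-D/def2-TZVP//B3LYP-D3(BJ)/def2-SVP in the gas phase. Set against B3LYP-D3(BJ)/def2-SVP, ωB97X-D/def2-TZVP//B3LYP-D3(BJ)/def2-SVP raises the barrier, counted from the reactant at its lowest located minimum, by 3.4 kcal/mol, both in electronic energy in the gas phase. The final single point in the series carries a barrier in electronic energy above the reactant at its lowest located minimum at M06-2X/6-31G(d)//B3LYP-D3(BJ)/def2-SVP in the gas phase that comes to 55.6 kcal/mol, beside a 14.7 kcal/mol reaction energy in electronic energy between the separate, relaxed molecules of the two sides at M06-2X/6-31G(d)//B3LYP-D3(BJ)/def2-SVP in the gas phase. Set against B3LYP-D3(BJ)/def2-SVP, M06-2X/6-31G(d)//B3LYP-D3(BJ)/def2-SVP raises the barrier, counted from the reactant at its lowest located minimum, by 5.1 kcal/mol, both in electronic energy in the gas phase.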